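`C/[N+:3]([CH2-:4])=[CH:2]/[C:6](C)=O.FC(F)(F)[CH:7]=[CH2:8]`

The same dipole goes into both reactions: `C/[N+:3]([CH2-:4])=[CH:2]/[C:6](C)=O`, with an acetyl group on C2, a methyl group on N3 and a bare methylene end at C4. The partner is a terminal alkene each time, with its double bond between C7 and C8, and the bonds to be made are the same pair: C2-C7 forms, and C4-C8 forms. The whole change, drawn for the trifluoromethyl member, is `C/[N+:3]([CH2-:4])=[CH:2]/[C:6](C)=O.FC(F)(F)[CH:7]=[CH2:8]>>C[N:3]1[CH2:4][CH2:8][C@@H:7](C(F)(F)F)[C@H:2]1[C:6](C)=O`. The product is a five-membered ring holding one nitrogen.

One thing differs, the group on C7: `[CH2:8]=[CH:7]C(F)(F)F` carries a trifluoromethyl group there and `[CH2:8]=[CH:7]C` a methyl group. That group stands directly on an atom that takes a new bond, while C8, the other alkene carbon, carries only hydrogens. Anyone choosing between these two partners has a few questions. How high is the barrier with each group? What happens at C2-C7, the bond made at the substituted carbon? And what happens at C4-C8, one atom further off?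

For the energies, unless something else is named, barriers are counted from the separated molecules and given in electronic energy, in the gas phase, at ωB97M-V/def2-TZVP//B3LYP-D3(BJ)/def2-SVP. Each member's transition state is the exo one; the endo paths are not compared here. In the calculation, from the methyl member to the trifluoromethyl member the barrier in electronic energy above the separated molecules at ωB97M-V/def2-TZVP//B3LYP-D3(BJ)/def2-SVP in the gas phase goes down by 2.3 kcal/mol, from 6.0 kcal/mol to 3.7 kcal/mol.

Next come the transition states of the two members, one bond at a time. For the bonds and atoms there, the bond orders are of Wiberg's kind, in the IAO basis and the charges are IAO charges, at B3LYP-D3(BJ)/def2-SVP. The group stands on C7. The bond to look at next is C2-C7. Side by side, C2-C7 at the transition state of the trifluoromethyl member, 2.57 Å, is shorter than that bond at the transition state of the methyl member, 2.70 Å. The other new bond runs from the methylene end of the dipole to C8. For that bond, C4-C8 at the transition state of the methyl member, 2.13 Å, is shorter than that bond at the transition state of the trifluoromethyl member, 2.24 Å. Along the path, the transition state is early in both members.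

Now the two bonds inside each structure. C4-C8 at the transition state of the methyl member, 2.13 Å, is shorter than C2-C7, 2.70 Å, and at the transition state of the methyl member, C4-C8 is further along than C2-C7. On the trifluoromethyl side, C4-C8 at the transition state of the trifluoromethyl member, 2.24 Å, is shorter than C2-C7, 2.57 Å.

What charge do the two alkene carbons carry in these structures? The charge on C7 at the transition state of the methyl member, -0.12 e, is more positive than that at the transition state of the trifluoromethyl member, -0.23 e. At the unsubstituted end of the alkene, the charge on C8 at the transition state of the methyl member, -0.30 e, and that at the transition state of the trifluoromethyl member, -0.29 e, are about the same.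

Where does each reaction end up once the ring is closed? By the computed energies, the reaction energy in electronic energy between the separate, relaxed molecules of the two sides at ωB97M-V/def2-TZVP//B3LYP-D3(BJ)/def2-SVP in the gas phase for the trifluoromethyl member, -57.8 kcal/mol, is lower than that for the methyl member, -56.1 kcal/mol.

Does the barrier go along with the C2-C7 distance at the transition state?

In this pair the lower barrier in electronic energy above the separated molecules at ωB97M-V/def2-TZVP//B3LYP-D3(BJ)/def2-SVP in the gas phase goes with the shorter C2-C7 distance at the transition state.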